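The bonds that have to be made in `C[C:4](C)=[S+:8][O-:9].N#Cc1cccc([C:3]#[CH:6])c1>>C[C:4]1(C)[S:8][O:9][C:3](c2cccc(C#N)c2)=[CH:6]1` are C4-C6 and O9-C3. Of the bonds already present, none is lost: C4-S8 drops to a single bond, and C6-C3 goes from a triple bond to a double bond. C4 carries two methyl groups and is joined to S8, which carries O9. C3 and C6 are the alkyne carbons; C3 bears the aryl ring with its cyano group, and C6 bears a hydrogen. C4 thus meets C6 at one end of the sulfur-oxygen unit, and O9 meets C3 at the other, so C3, C4, C6, S8 and O9 close a ring of five atoms in the product.

The step drawn here, read from left to right, is a 1,3-dipolar cycloaddition of a sulfine (a thiocarbonyl oxide) to an alkyne.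

The saddle point and the minima on both sides were optimised at B3LYP-D3(BJ)/def2-SVP in the gas phase, and at the saddle point the reacting atoms form a ring of five atoms. Every other level here is a single-point energy on those structures. Three questions are open. How high is the barrier on the way to this ring, what is the energy of the whole step, and by how much do these numbers differ from one level to another?

Barriers are counted from the separated molecules; unless something else is named they are given in electronic energy, in the gas phase, at B3LYP-D3(BJ)/def2-SVP. For the climb from the sulfine and the alkyne, the calculation gives a 12.6 kcal/mol barrier in electronic energy above the separated molecules at B3LYP-D3(BJ)/def2-SVP in the gas phase. The whole step comes out with a -60.4 kcal/mol reaction energy in electronic energy between the separate, relaxed molecules of the two sides at B3LYP-D3(BJ)/def2-SVP in the gas phase.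

What happens on a level that shares the basis set of the optimisation? This level assigns the saddle point a 12.2 kcal/mol barrier in electronic energy above the separated molecules at PBE0-D3(BJ)/def2-SVP//B3LYP-D3(BJ)/def2-SVP in the gas phase. For the whole step it yields a -67.3 kcal/mol reaction energy in electronic energy between the separate, relaxed molecules of the two sides at PBE0-D3(BJ)/def2-SVP//B3LYP-D3(BJ)/def2-SVP in the gas phase. In electronic energy in the gas phase, the change from B3LYP-D3(BJ)/def2-SVP to PBE0-D3(BJ)/def2-SVP//B3LYP-D3(BJ)/def2-SVP moves the barrier, counted from the separated molecules, by 0.4 kcal/mol, which counts as about the same.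

The next level has a basis set of its own. On the same structures, the saddle point now carries a 16.9 kcal/mol barrier in electronic energy above the separated molecules at M06-2X/6-31G(d)//B3LYP-D3(BJ)/def2-SVP in the gas phase. The step as a whole has a -64.6 kcal/mol reaction energy in electronic energy between the separate, relaxed molecules of the two sides at M06-2X/6-31G(d)//B3LYP-D3(BJ)/def2-SVP in the gas phase. In electronic energy in the gas phase, the change from B3LYP-D3(BJ)/def2-SVP to M06-2X/6-31G(d)//B3LYP-D3(BJ)/def2-SVP raises the barrier, counted from the separated molecules, by 4.3 kcal/mol.

One level with yet another basis set remains. Here the saddle point carries a 20.2 kcal/mol barrier in electronic energy above the separated molecules at ωB97X-D/6-311+G(d,p)//B3LYP-D3(BJ)/def2-SVP in the gas phase. The whole step comes to a -56.4 kcal/mol reaction energy in electronic energy between the separate, relaxed molecules of the two sides at ωB97X-D/6-311+G(d,p)//B3LYP-D3(BJ)/def2-SVP in the gas phase. In electronic energy in the gas phase, the change from B3LYP-D3(BJ)/def2-SVP to ωB97X-D/6-311+G(d,p)//B3LYP-D3(BJ)/def2-SVP raises the barrier, counted from the separated molecules, by 7.6 kcal/mol. Outside that comparison, ωB97M-V/def2-TZVP, which benchmarks usually find more accurate, gives this step a barrier of 23.1 kcal/mol and a reaction energy of -49.1 kcal/mol on the same geometries.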